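Both reactants, `F[C:7]1=[CH:10][CH2:1][CH:8]=[CH:9][CH2:5]1` and `Fc1c(F)c(F)c([C:7]2=[CH:10][CH2:1][CH:8]=[CH:9][CH2:5]2)c(F)c1F`, are six-membered rings with methylene carbons at C1 and C5, opposite each other, and alkene carbons at C7, C10, C8 and C9. In the reaction H1-C1 breaks, C5-H5 breaks and H1-H5 forms, and the ring becomes the benzene ring of the product. The one change between the two is the group on C7: a fluorine atom in the fluoro member, a ring carrying five fluorines in the pentafluorophenyl member. C7 takes part in no bond that forms or breaks, but it is bonded directly to C5, a carbon that gives up a hydrogen. The group thus stands next to a reacting carbon.

The forecaster reasoned that the fluoro group would change reactant and transition state in nearly parallel ways. It expected an electron-poor pentafluorophenyl ring to delocalize the pi density that would build up on C7 during the flattening of the ring. That extra delocalization should be worth more in the transition state than in the reactant. The forecaster expected the pentafluorophenyl member to have the lower barrier, and it guessed a definite size for the gap.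

The level is ωB97M-V/def2-TZVP//B3LYP-D3(BJ)/def2-SVP in the gas phase and the energies are given in electronic energy, unless something else is named; a barrier is counted from the reactant at its lowest located minimum. On the direction of the effect, the blind forecast that the pentafluorophenyl member would have the lower barrier holds: the barrier in electronic energy above the reactant at its lowest located minimum at ωB97M-V/def2-TZVP//B3LYP-D3(BJ)/def2-SVP in the gas phase for the pentafluorophenyl member, 49.7 kcal/mol, is lower than that for the fluoro member, 53.7 kcal/mol. The blind forecast of 1.5 kcal/mol for the gap by which the pentafluorophenyl member would lie below the other, both barriers taken in electronic energy above the reactant at its lowest located minimum at ωB97M-V/def2-TZVP//B3LYP-D3(BJ)/def2-SVP in the gas phase, came out 2.5 kcal/mol too small. With the pentafluorophenyl group on C7 in place of fluorine, the barrier in electronic energy above the reactant at its lowest located minimum at ωB97M-V/def2-TZVP//B3LYP-D3(BJ)/def2-SVP in the gas phase of the pentafluorophenyl member lies 4.0 kcal/mol below that of the fluoro member.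

What do the two transition states look like? For the progress of each bond, the bond orders are of Wiberg's kind, in the IAO basis, at B3LYP-D3(BJ)/def2-SVP. The group stands beside C5. The bond to ask about next is C5-H5, with H1-C1 across the ring as its counterpart. For these two breaking bonds, H1-C1 at the transition state of the fluoro member, 1.50 Å, and C5-H5, 1.50 Å, are about the same, and H1-C1 at the transition state of the pentafluorophenyl member, 1.51 Å, and C5-H5, 1.50 Å, are about the same. In terms of progress, C5-H5 and H1-C1 are about equally far along at the transition state of the fluoro member, and H1-C1 and C5-H5 are about equally far along at the transition state of the pentafluorophenyl member. Setting the forming H1-H5 bond beside the two breaking ones, the two members are about the same in the H1-H5 distance, the H1-C1 distance, the C5-H5 distance, the share of its change in bond order that H1-H5 has made, the share of its change in bond order that H1-C1 has made and the share of its change in bond order that C5-H5 has made, all at the transition state. Along the path as a whole, the transition state is central in both members.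

The step ends with the separated arene and dihydrogen. The fluoro member ends there with a reaction energy for the fluoro member of 2.4 kcal/mol in electronic energy between the separate, relaxed molecules of the two sides at ωB97M-V/def2-TZVP//B3LYP-D3(BJ)/def2-SVP in the gas phase. The pentafluorophenyl member shows a reaction energy for the pentafluorophenyl member of 1.4 kcal/mol in electronic energy between the separate, relaxed molecules of the two sides at ωB97M-V/def2-TZVP//B3LYP-D3(BJ)/def2-SVP in the gas phase. The geometry's own method gives a second pair of barriers: the barrier in electronic energy above the reactant at its lowest located minimum at B3LYP-D3(BJ)/def2-SVP in the gas phase for the fluoro member, 50.2 kcal/mol, is higher than that for the pentafluorophenyl member, 45.9 kcal/mol.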